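`FC(F)(F)[C:2]#[N+:7][O-:6].CS[CH:5]=[CH2:4]`

Five atoms carry all the change in this step, and at the saddle point they form a ring of five atoms: C2, N7 and O6 from the one molecule, C4 and C5 from the other. The three-atom piece belongs to `FC(F)(F)[C:2]#[N+:7][O-:6]`, where C2 bears the trifluoromethyl group, N7 has the formal positive charge and O6 the negative one. The two-carbon piece belongs to `CS[CH:5]=[CH2:4]`, where C5 carries the methylthio group and C4 is the plain methylene end.

Reading the drawn structures forward, the job is clear enough. C2-C5 forms and O6-C4 forms, so two new bonds tie the ends of the two molecules to each other. C2-N7 drops to a double bond, and C5-C4 drops to a single bond. What comes out is `CS[C@H:5]1[C:2](C(F)(F)F)=[N:7][O:6][CH2:4]1`, a five-membered heterocycle with the sulfur group and the trifluoromethyl group on neighbouring carbons.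

The saddle point and the minima on both sides were optimised at B3LYP-D3(BJ)/def2-SVP in the gas phase. Three further levels were then applied as single points on those same structures. For somebody who wants to quote a barrier, that leaves practical questions. How high is the climb at the level that found the geometries? What does each of the other three levels say for the very same saddle point? How many kilocalories lie between one answer and another?

A word on bookkeeping comes before any energy: what follows is electronic energy at B3LYP-D3(BJ)/def2-SVP in the gas phase wherever nothing else is named, with each barrier counted from the separated molecules.

Now the barriers, taking one functional after the other and, within each, one basis set after the other. For this cycloaddition the barrier in electronic energy above the separated molecules in the gas phase, always with the saddle point and the minima on both sides as optimised at B3LYP-D3(BJ)/def2-SVP, comes to 9.2 kcal/mol at B3LYP-D3(BJ)/def2-SVP, 12.6 kcal/mol at B3LYP-D3(BJ)/def2-TZVP, 9.9 kcal/mol at PBE0-D3(BJ)/def2-SVP and 12.8 kcal/mol at PBE0-D3(BJ)/def2-TZVP.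

The reaction energies deserve a paragraph of their own. At the geometry's own level the calculation finds a reaction energy in electronic energy between the separate, relaxed molecules of the two sides at B3LYP-D3(BJ)/def2-SVP in the gas phase that comes to -47.8 kcal/mol. The next level in the list yields a reaction energy in electronic energy between the separate, relaxed molecules of the two sides at B3LYP-D3(BJ)/def2-TZVP//B3LYP-D3(BJ)/def2-SVP in the gas phase that comes to -42.3 kcal/mol. With the second functional there is a reaction energy in electronic energy between the separate, relaxed molecules of the two sides at PBE0-D3(BJ)/def2-SVP//B3LYP-D3(BJ)/def2-SVP in the gas phase that comes to -53.9 kcal/mol. The last of the four levels has a reaction energy in electronic energy between the separate, relaxed molecules of the two sides at PBE0-D3(BJ)/def2-TZVP//B3LYP-D3(BJ)/def2-SVP in the gas phase that comes to -50.0 kcal/mol.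

That leaves the distance of each barrier from the one at the geometry's own level, in the same order. For the first of the three, going from B3LYP-D3(BJ)/def2-SVP to B3LYP-D3(BJ)/def2-TZVP//B3LYP-D3(BJ)/def2-SVP, in electronic energy in the gas phase, raises the barrier, counted from the separated molecules, by 3.4 kcal/mol. For the second, going from B3LYP-D3(BJ)/def2-SVP to PBE0-D3(BJ)/def2-SVP//B3LYP-D3(BJ)/def2-SVP, in electronic energy in the gas phase, moves the barrier, counted from the separated molecules, by 0.7 kcal/mol, which counts as about the same. For the third, going from B3LYP-D3(BJ)/def2-SVP to PBE0-D3(BJ)/def2-TZVP//B3LYP-D3(BJ)/def2-SVP, in electronic energy in the gas phase, raises the barrier, counted from the separated molecules, by 3.6 kcal/mol.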